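`C[C:1]#[C:2][CH2:5][CH2:7][CH3:8]`

Six atoms carry every change in this step: C1, C2, C5, C7, C8 and H8, and at the saddle point they form a ring of six atoms. The starting molecule is `C[C:1]#[C:2][CH2:5][CH2:7][CH3:8]`. H8 sits on the terminal carbon C8 of the propyl chain, and the chain is attached through C5 to the alkyne carbon C2. What has to happen for the products `[CH2:8]=[CH2:7]` and `C[CH:1]=[C:2]=[CH2:5]` to appear? C1-H8 forms, C8-H8 breaks, and C7-C5 breaks. C8-C7 rises to a double bond, C5-C2 rises to a double bond, and the triple bond C2-C1 drops to a double bond. One molecule becomes two, an alkene and an allene.

Before any height is quoted, a sceptic asks what the number refers to. In what follows, the level is B3LYP-D3(BJ)/def2-SVP in the gas phase and the energies are given in electronic energy, unless something else is named; a barrier is counted from the minimum at the reactant end of the path. The saddle point and the minima on both sides were optimised there, and every other level is a single point on those structures.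

How firmly does the barrier of this hydrogen shift stand once the level is exchanged? What happens when the dispersion term alone is left away? Here, set against B3LYP-D3(BJ)/def2-SVP, B3LYP/def2-SVP//B3LYP-D3(BJ)/def2-SVP raises the barrier, counted from the minimum at the reactant end of the path, by 1.9 kcal/mol, both in electronic energy in the gas phase. What does another functional with another basis set do? In that case, set against B3LYP-D3(BJ)/def2-SVP, M06-2X/def2-TZVP//B3LYP-D3(BJ)/def2-SVP raises the barrier, counted from the minimum at the reactant end of the path, by 5.9 kcal/mol, both in electronic energy in the gas phase. And the remaining level? For it, set against B3LYP-D3(BJ)/def2-SVP, ωB97M-V/def2-TZVP//B3LYP-D3(BJ)/def2-SVP raises the barrier, counted from the minimum at the reactant end of the path, by 6.4 kcal/mol, both in electronic energy in the gas phase.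

With the shifts known, how high does the saddle point itself stand at each of these levels? In the same order of levels, with the saddle point and the minima on both sides kept as optimised at B3LYP-D3(BJ)/def2-SVP, the barrier in electronic energy above the minimum at the reactant end of the path in the gas phase comes to 56.9 kcal/mol at B3LYP-D3(BJ)/def2-SVP, 58.8 kcal/mol at B3LYP/def2-SVP, 62.8 kcal/mol at M06-2X/def2-TZVP and 63.3 kcal/mol at ωB97M-V/def2-TZVP.

What does the fragmentation cost between its two end points? The geometry's own level yields a reaction energy in electronic energy between the minima at the two ends of the path at B3LYP-D3(BJ)/def2-SVP in the gas phase that comes to 27.8 kcal/mol. Next comes a reaction energy in electronic energy between the minima at the two ends of the path at B3LYP/def2-SVP//B3LYP-D3(BJ)/def2-SVP in the gas phase that comes to 26.7 kcal/mol. The third level brings a reaction energy in electronic energy between the minima at the two ends of the path at M06-2X/def2-TZVP//B3LYP-D3(BJ)/def2-SVP in the gas phase that comes to 29.2 kcal/mol. The calculation closes with a reaction energy in electronic energy between the minima at the two ends of the path at ωB97M-V/def2-TZVP//B3LYP-D3(BJ)/def2-SVP in the gas phase that comes to 27.9 kcal/mol.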